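In `COC(=O)O[C:9]1=[C:7](OC)[CH2:5][O:4][C:3](=O)[CH2:1]1>>COC(=O)O[C:9]([C:7](OC)=[CH2:5])=[CH2:1].O=[C:3]=[O:4]`, the bonds that have to break are C1-C3 and C5-O4. As drawn, from left to right, this step is a retro-hetero-Diels-Alder loss of carbon dioxide from a 3,6-dihydro-2-pyranone to a diene. The reactant `COC(=O)O[C:9]1=[C:7](OC)[CH2:5][O:4][C:3](=O)[CH2:1]1` is a six-membered cyclic ester whose ring also holds a carbon-carbon double bond. The ring runs from the methylene carbon C1 to the carbonyl carbon C3, on to the ring oxygen O4 and the methylene carbon C5, and through C7 and C9 back to C1. C7 carries a methoxy group, C9 carries the oxygen of a methyl carbonate group, and C3 carries a carbonyl oxygen outside the ring. Two molecules stand on the product side. One is the open-chain diene `[CH2:5]=[C:7](OC)[C:9](=[CH2:1])OC(=O)OC`, with C1 and C5 as its methylene ends and C9 and C7 as its inner carbons. The other is carbon dioxide, `O=[C:3]=[O:4]`, built from C3, O4 and the carbonyl oxygen on C3. No pair of atoms becomes newly bonded; what is new on the product side are double bonds. C1-C9 rises to a double bond, and C7-C5 rises to a double bond. C9-C7, the double bond of the ring, drops to a single bond. O4-C3 rises to a double bond, and C3 then carries two double bonds to oxygen. The energies are electronic, in the gas phase; both levels are run on one set of geometries, from B3LYP-D3(BJ)/def2-SVP; a reaction energy is the difference between the separate, relaxed molecules of the two sides. This step's reaction energy is -0.9 kcal/mol at B3LYP-D3(BJ)/def2-SVP and -6.4 kcal/mol at B3LYP-D3(BJ)/def2-TZVP: the reaction energy shifts by -5.5 kcal/mol. Within the class, over 492 counted steps, shifts run from -7.1 kcal/mol to -5.9 kcal/mol in eight cases of ten, with a median of -6.4 kcal/mol; this step, one of those counted, lies over that span. With a further step of this class in hand, the class's rule gives its reaction energy at B3LYP-D3(BJ)/def2-TZVP as the one at B3LYP-D3(BJ)/def2-SVP less 6.4 kcal/mol, with a margin of 0.7 kcal/mol, as far as that span reaches from the median; that margin is on the change of level alone. This step by the rule: -0.9 kcal/mol less 6.4 kcal/mol comes to -7.3 kcal/mol, where B3LYP-D3(BJ)/def2-TZVP gives -6.4 kcal/mol; the difference, 0.9 kcal/mol, is outside the margin.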